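`FC(F)(F)c1cccc([C:8]2=[CH:9][CH2:4][N:5]=[N:2][CH2:7]2)c1`

The bonds that have to break are C4-N5 and C7-N2, as read off `FC(F)(F)c1cccc([C:8]2=[CH:9][CH2:4][N:5]=[N:2][CH2:7]2)c1>>FC(F)(F)c1cccc([C:8]([CH:9]=[CH2:4])=[CH2:7])c1.[N:5]#[N:2]`. As drawn, from left to right, this step is a retro-Diels-Alder loss of dinitrogen from a 3,6-dihydropyridazine to a diene. The reactant is a six-membered ring of four carbons and two nitrogens, running C8, C9, C4, N5, N2, C7 and back to C8. It holds two double bonds, one between C8 and C9 and one between N2 and N5. The two nitrogens stand side by side and carry no hydrogen. N5 is bonded to C4 and N2 to C7, and both of these carbons are methylene groups with two hydrogens each. C9 carries one hydrogen. C8 carries none; it bears the aryl group, a benzene ring with a trifluoromethyl group meta to the point of attachment. The ring of the reactant has two different halves: C7 stands directly on the carbon with the aryl group, whereas C4 stands on C9, the carbon with the hydrogen. The aryl group and its trifluoromethyl group hold none of the bonds that change. Four bonds change order as well. C4-C9 rises to a double bond. C8-C7 rises to a double bond. C9-C8 drops to a single bond. N2-N5 rises to a triple bond. The ring is gone from the organic product, an open chain with C4 and C7 as methylene ends and the aryl group on C8, and the two nitrogens leave as dinitrogen, `N#N`. Geometries from B3LYP-D3(BJ)/def2-SVP; on them electronic energies in the gas phase, barriers from the reactant at its lowest located minimum. 11.6 kcal/mol at M06-2X/def2-TZVP, 12.8 kcal/mol at ωB97M-V/def2-TZVP: this step's barrier moves by +1.2 kcal/mol between the two. Over 326 steps of the class, computed alike, that change has a median of +1.1 kcal/mol; its middle eight tenths run from +0.9 kcal/mol to +1.5 kcal/mol: this step lies inside that span. Add the class's median to a barrier at M06-2X/def2-TZVP: in eight of ten or more of these steps the sum lay within 0.4 kcal/mol of the barrier at ωB97M-V/def2-TZVP; on a next step of the class allow for as much. On this step itself 11.6 kcal/mol with the median added gives 12.7 kcal/mol, 0.1 kcal/mol from the 12.8 kcal/mol at ωB97M-V/def2-TZVP: within that allowance.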